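The question is which bonds have to be made and which broken in `O=c1o[cH:4][c:6](C(F)(F)F)[cH:3][cH:2]1.C[C:9]#[C:8]C=O>>C[C:9]1=[C:8](C=O)[C@@H:4]2OC(=O)[C@H:2]1[CH:3]=[C:6]2C(F)(F)F`.

As drawn, from left to right, this step is a Diels-Alder reaction of a 2-pyrone with an alkyne.

The bonds to be made are C2-C9 and C4-C8. No bond is broken outright. C2-C3 drops to a single bond, and C6-C4 drops to a single bond as well. C3-C6 rises to a double bond. C9-C8 drops from a triple bond to a double bond.

The pyrone is a six-membered ring of five carbons and one oxygen, with a carbonyl group in the ring next to that oxygen. Within this ring, C4 carries a hydrogen and is bonded to the ring oxygen, while C2 carries a hydrogen and is bonded to the carbonyl carbon. C3 carries a hydrogen and stands between C2 and C6. C6 carries the trifluoromethyl group and stands between C3 and C4.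

The alkyne carries a methyl group on C9 and an aldehyde group on C8.

The product is a bridged bicycle with C2 and C4 as its bridgehead atoms. Three bridges of two atoms each link these bridgeheads: one holds C3 and C6, one holds C9 and C8, and one holds the ring oxygen and the carbonyl carbon, a cyclic ester. C4 carries the ring oxygen, C6, C8 and a hydrogen. C2 carries the carbonyl carbon, C3, C9 and a hydrogen.

Each reaction energy is taken between the separate, relaxed molecules of the two sides; electronic energies in the gas phase are used throughout; both levels are run on one set of geometries, from B3LYP-D3(BJ)/def2-SVP. The reaction energy of this step is -32.8 kcal/mol at B3LYP/def2-SVP, -42.3 kcal/mol at B3LYP-D3(BJ)/def2-SVP; the shift is -9.5 kcal/mol. Among the 389 steps counted for this class, shifts run from -10.6 kcal/mol to -7.8 kcal/mol in eight cases of ten, with a median of -9.0 kcal/mol; this step is among those counted and lies inside that span. As to a further step of the class, its reaction energy at B3LYP/def2-SVP less 9.0 kcal/mol stands for the one at B3LYP-D3(BJ)/def2-SVP, with a margin of 1.6 kcal/mol, as far as that span reaches from the median; the margin tells how well the one level can stand in for the other in this class, not how accurate either is. This step by the rule: -32.8 kcal/mol less 9.0 kcal/mol comes to -41.8 kcal/mol; at B3LYP-D3(BJ)/def2-SVP the calculation gives -42.3 kcal/mol; the two values lie 0.5 kcal/mol apart, inside the margin.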